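`C1C[N+:7]([O-:3])=[CH:2]C1.C/[CH:4]=[CH:6]/C(F)(F)F>>C[C@@H:4]1[O:3][N:7]2CCC[C@@H:2]2[C@H:6]1C(F)(F)F`

`C1C[N+:7]([O-:3])=[CH:2]C1.CO/[CH:6]=[CH:4]/C>>CO[C@H:6]1[C@@H:2]2CCC[N:7]2[O:3][C@@H:4]1C`

Taken from left to right as drawn, each of the two reactions is a 1,3-dipolar cycloaddition of a nitrone to an alkene.

Same nitrone on the left in both: `[O-:3][N+:7]1=[CH:2]CCC1`, a five-membered ring where N7 carries O3 and has a double bond to C2, with a positive formal charge on N7 and a negative one on O3. Its partner in both is an alkene with the double bond C4-C6 and a methyl group on C4: `C/[CH:4]=[CH:6]/C(F)(F)F` in the trifluoromethyl member, `C/[CH:4]=[CH:6]/OC` in the methoxy member. Each right-hand side is a single molecule: `C[C@@H:4]1[O:3][N:7]2CCC[C@@H:2]2[C@H:6]1C(F)(F)F` for the trifluoromethyl member, `CO[C@@H:6]1[C@@H:4](C)[O:3][N:7]2CCC[C@@H:2]12` for the methoxy member. Two bonds are new there, C2-C6 and O3-C4. C2-N7 drops to a single bond, C6-C4 drops to a single bond, and the formal charges on N7 and O3 are gone. The new ring has five atoms, O3, N7, C2, C6 and C4, and shares C2-N7 with the nitrone's ring. The one changed group sits on C6: a trifluoromethyl group, attached through its carbon, in the trifluoromethyl member; a methoxy group, attached through its oxygen, in the methoxy member. It stands directly on an atom whose bonds change, on both sides: on the left on an alkene carbon, on the right on a ring carbon bonded to C2 and C4.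

The four reaction energies are electronic energies, computed at B3LYP-D3(BJ)/def2-SVP; a difference of 1.0 kcal/mol or less is too close to call; above that, the lower reaction energy is the more negative or less positive one; the structures of reactants and products were optimised once, in the gas phase, and both media use them; one definition serves both members: right-hand side less left-hand side, taken between the separate, relaxed molecules of the two sides.

In the gas phase the reaction energy of the trifluoromethyl member is -32.4 kcal/mol and that of the methoxy member -25.1 kcal/mol: the trifluoromethyl member is lower in reaction energy by 7.3 kcal/mol.

The reaction energies in a conductor-like polarizable continuum model of acetonitrile are -27.8 kcal/mol (the trifluoromethyl member) and -21.4 kcal/mol (the methoxy member); the trifluoromethyl member's reaction energy is the lower of the two, by 6.4 kcal/mol.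

The methoxy member's reaction energy less the trifluoromethyl member's equals the energy of an exchange on paper, in which the methoxy member's reaction runs forwards and the trifluoromethyl member's backwards.

From the gas phase to the conductor-like model of acetonitrile, +4.6 kcal/mol is the shift of the trifluoromethyl member's reaction energy and +3.7 kcal/mol that of the methoxy member's; the difference reads +7.3 kcal/mol in the gas phase and +6.4 kcal/mol in the conductor-like model of acetonitrile and so changes by 0.9 kcal/mol.

From 654 reactions of this class 542 pairs were formed and counted: one reaction energy shifts by 4.0 kcal/mol and a pair's difference by 0.7 kcal/mol (median sizes); in eight pairs out of ten the difference changes by 1.4 kcal/mol at most; of 389 pairs with a lower member in the gas phase, that member is still the lower in the conductor-like model of acetonitrile in 333, the other one in none, and the call is too close in 56; this pair is one of the pairs counted for the class.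

Looking ahead to the next pair of this class, estimate the difference in the conductor-like model of acetonitrile by the one in the gas phase; eight times out of ten the two lie within 1.4 kcal/mol; in 333 of the 389 ranked pairs the lower member stays the same; a difference changes by 0.7 kcal/mol in the median, a reaction energy on its own shifts by 4.0 kcal/mol: at least twice as much; whether the continuum model is right in itself, these counts do not say.

Carried over unchanged, this pair's difference would be off by 0.9 kcal/mol, within the 1.4 kcal/mol allowed; the trifluoromethyl member stays the lower member, in the gas phase and in the conductor-like model of acetonitrile.

How often such an estimate holds was counted on some computed cases of the class; for further cases it may hold less often.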